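`C[C:8]#[N+:6][CH-:4][C:5](C)=[C:3](C)[CH3:10]>>C/[CH:8]=[N:6]/[CH:4]=[C:5](/C)[C:3](C)=[CH2:10]` is the methyl member, `C[C:3]([CH3:10])=[C:5](C)[CH-:4][N+:6]#[C:8]C#N>>C[C:3](=[CH2:10])/[C:5](C)=[CH:4]\[N:6]=[CH:8]\C#N` the cyano member.

One class holds both reactions shown: taken from left to right as drawn, either one is a [1,6] shift of hydrogen from a methyl group, cis to the dipole on the far carbon of the vinyl group, to the nitrile carbon of a C-vinyl nitrile ylide, giving a 2-azatriene.

One group is changed between the two structures: the methyl member has a methyl group on C8, and the cyano member has a cyano group there. On the left-hand side of both stands the ylide. C8 is triply bonded to N6, which carries the positive formal charge, and N6 is bonded to C4, which carries the negative one. C4 is joined to C5, C5 is doubly bonded to C3, and C3 bears C10, a methyl carbon that holds H10. On the right-hand side of both stands the neutral azatriene, a chain running C8, N6, C4, C5, C3, C10. H10-C8 is a new bond there, and H10-C10 is lost. C10-C3 rises to a double bond, C5-C4 rises to a double bond, and C3-C5 drops to a single bond. The triple bond at C8 is a double bond on the right-hand side, and the formal charges are gone. The changed group sits directly on C8 on both sides, an atom whose bonds change: on the left it is attached to the carbon of the triple bond, and on the right C8 carries it alongside the former H10.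

Neither kind of energy has structures of its own: structures and harmonic frequencies are those of B3LYP-D3(BJ)/def2-SVP; either member's reaction energy is a difference between the reactant and the product, each at its lowest located minimum: right-hand side less left-hand side; the reaction energies compared come from the single level B3LYP-D3(BJ)/def2-SVP, for the gas phase; lower means more negative or less positive, and a lower member is named only where the two differ by more than 1.0 kcal/mol; zero-point correction means adding, for each molecule, the energy that its harmonic vibrations keep at absolute zero.

The methyl member's reaction energy in electronic energy amounts to -23.2 kcal/mol, the cyano member's to -20.3 kcal/mol; the difference comes to 2.9 kcal/mol, and the lower value belongs to the methyl member.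

Taken in the zero-point-corrected energy, the reaction energy is -21.8 kcal/mol in the methyl member's case and -19.2 kcal/mol in the cyano member's: a difference of 2.6 kcal/mol, and the methyl member lies lower.

Run the cyano member's reaction forwards and the methyl member's backwards, on paper: the energy of that exchange is the cyano member's reaction energy less the methyl member's.

The shifts from electronic energy to the zero-point-corrected energy are +1.4 kcal/mol (the methyl member) and +1.1 kcal/mol (the cyano member); that takes the difference from +2.9 kcal/mol to +2.6 kcal/mol: a change of 0.3 kcal/mol.

From 113 reactions of this class 123 pairs were formed and counted: one reaction energy shifts by 1.0 kcal/mol and a pair's difference by 0.2 kcal/mol (median sizes); in eight pairs out of ten the difference changes by 0.3 kcal/mol at most; of 88 pairs with a lower member in electronic energy, that member is still the lower in the zero-point-corrected energy in 85, the other one in none, and the call is too close in 3; this pair is one of the pairs counted for the class.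

If a pair is a new one of this class, estimate the difference in the zero-point-corrected energy by the one in electronic energy; eight times out of ten the two lie within 0.3 kcal/mol; the lower member stays the lower in 85 of 88 pairs that can be ranked; a difference changes by 0.2 kcal/mol in the median, a reaction energy on its own shifts by 1.0 kcal/mol: at least twice as much; agreement between the two settings is counted; the accuracy of the harmonic treatment is a separate matter.

For this pair the rule is off by 0.3 kcal/mol, a miss within the 0.3 kcal/mol that covers eight pairs in ten; the ranking is the same both times: the methyl member lies lower in electronic energy and in the zero-point-corrected energy.

How often such an estimate holds was counted on some computed cases of the class; for further cases it may hold less often.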